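The starting diene, `C=C/C=C/c1ccco1`, is a furan ring with a butadienyl chain on one of the carbons next to the ring oxygen. The partner is ethylene, `[CH2:8]=[CH2:6]`, with hydrogen alone on both its carbons. The furyl diene offers ethylene two different runs of four carbons, and each run leads to a new six-membered ring.

In path 2 the run of four carbons lies in the furan ring itself, labelled `C=C/C=C/[c:12]1o[cH:1][cH:2][cH:11]1`. Its ends are C12, which bears the chain and the ring oxygen, and C1, which bears the ring oxygen and one hydrogen; between them stand C11 and C2. The two carbons of ethylene are C8 and C6. C12-C8 and C1-C6 form, C11-C2 rises to a double bond, and C12-C11, C2-C1 and C8-C6 each drop to a single bond. The result is `C=C/C=C/[C@@:12]12[CH:11]=[CH:2][C@@H:1]([CH2:6][CH2:8]1)O2`, in which the ring oxygen bridges C12 and C1 and the chain stays on C12 with both its double bonds.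

In path 1 the run of four carbons is in the chain, labelled `c1coc(/[CH:4]=[CH:13]/[CH:9]=[CH2:5])c1`. Its ends are C4, which bears the furan ring, and C5, a methylene end; between them stand C13 and C9. C5-C8 and C4-C6 form, C9-C13 rises to a double bond, and C5-C9, C13-C4 and C8-C6 each drop to a single bond. The result is `[CH:9]1=[CH:13][C@@H:4](c2ccco2)[CH2:6][CH2:8][CH2:5]1`, a cyclohexene ring with the furan ring intact on C4. On both paths the reacting atoms form a ring of six atoms at the transition state.

The forecaster reasoned that path 1 would keep the furan ring intact. It reasoned that the furyl group would raise the occupied orbital of the open diene and help the interaction with ethylene. The forecaster argued that path 2 would have to surrender the aromatic delocalization of the furan ring. It expected the pyramidalization of C1 and C12 to cost appreciable energy. The forecaster thought that the furan carbons would be less nucleophilic toward ethylene than those of the open chain. The forecaster assumed that strong charge transfer would help neither path. The forecaster expected that path 1 would have the clearly lower barrier. The forecaster judged that the gap would be as large as the loss of delocalization and the weaker orbital interaction of the furan would demand.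

Unless something else is named, an energy here is an electronic energy at ωB97M-V/def2-TZVP on geometries from B3LYP-D3(BJ)/def2-SVP in the gas phase, and a barrier is counted from the separated molecules. The blind forecast that path 1 would have the lower barrier holds: the barrier in electronic energy above the separated molecules at ωB97M-V/def2-TZVP//B3LYP-D3(BJ)/def2-SVP in the gas phase on path 2, 24.1 kcal/mol, is higher than that on path 1, 22.6 kcal/mol. Regarding the size of the gap, the blind forecast of 7.0 kcal/mol for the gap by which path 1 would lie below the other, both barriers taken in electronic energy above the separated molecules at ωB97M-V/def2-TZVP//B3LYP-D3(BJ)/def2-SVP in the gas phase, came out 5.5 kcal/mol too large.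

The next question is what the two saddle points look like. Charges are IAO charges and bond orders are Wiberg bond orders in the IAO basis, at B3LYP-D3(BJ)/def2-SVP. For the furan ring as the diene, C1-C6 at the transition state of path 2, 1.99 Å, is shorter than C12-C8, 2.23 Å. The open chain meets ethylene at C5 and C4, and there C5-C8 at the transition state of path 1, 2.16 Å, is shorter than C4-C6, 2.35 Å. Between the two paths, path 1 is favoured over path 2, of the paths computed; the barrier in electronic energy above the separated molecules at ωB97M-V/def2-TZVP//B3LYP-D3(BJ)/def2-SVP in the gas phase of path 1 lies 1.5 kcal/mol below that of path 2.

Each saddle point also has a position along its own path: the transition state of path 2 is central, while the transition state of path 1 is early. The two carbons of ethylene appear in both saddle points: the charge on C8 at the transition state of path 1, -0.27 e, is more positive than that at the transition state of path 2, -0.30 e, and the charge on C6 at the transition state of path 2, -0.29 e, and that at the transition state of path 1, -0.28 e, are about the same. On the ends of its diene, path 2 has a charge of 0.19 e on C12 at the transition state of path 2 and a charge of 0.07 e on C1. On the ends of its diene, path 1 has a charge of -0.25 e on C5 at the transition state of path 1 and a charge of -0.13 e on C4.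

The drawn products differ as well: one keeps the furan ring, and the other carries the oxygen bridge. For these two products, the reaction energy in electronic energy between the separate, relaxed molecules of the two sides at ωB97M-V/def2-TZVP//B3LYP-D3(BJ)/def2-SVP in the gas phase on path 1, -43.8 kcal/mol, is lower than that on path 2, -11.3 kcal/mol. A second pair of barriers remains: the barrier in electronic energy above the separated molecules at B3LYP-D3(BJ)/def2-SVP in the gas phase on path 2, 22.0 kcal/mol, is higher than that on path 1, 17.0 kcal/mol.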